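Which bonds change in the step `FC(F)(F)c1ccc(/[CH:2]=[CH:9]/[CH2:6][B:4]2OCCO2)cc1>>FC(F)(F)c1ccc([C@H:2]([CH:9]=[CH2:6])[B:4]2OCCO2)cc1`, and what do two kinds of calculation give for its barrier?

B4-C2 has to be made and B4-C6 has to be broken. As drawn, from left to right, this step is a 1,3-borotropic shift of an allylboron compound.

Reactant and product are isomers: the same atoms stand on both sides of the arrow. The reactant holds an open chain of three carbons, C2, C9 and C6, with a benzene ring at one end and boron at the other. C2 bears one hydrogen and the benzene ring, and this ring carries a trifluoromethyl group para to C2. C2 is double-bonded to C9, which bears one hydrogen, and the benzene ring and C6 stand trans across that double bond. C6 is a methylene carbon, singly bonded to C9 and to B4. B4 is the boron of a five-membered ring of boron, two oxygens and two methylene carbons; it has three bonds, two to the oxygens of that ring and one to C6. No bond of this ring changes in the step, and none of the benzene ring or the trifluoromethyl group.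

Boron passes from one end of the three-carbon chain to the other. C6-C9 rises to a double bond, and C9-C2 drops to a single bond. In the product, C2 is a stereocentre, drawn in one configuration, and bears hydrogen, the benzene ring, B4 and a vinyl group, of which C6 is now the terminal methylene carbon.

Both barriers are electronic energies in the gas phase, counted from the reactant at its lowest located minimum, on geometries from B3LYP-D3(BJ)/def2-SVP. At B3LYP/def2-SVP this step's barrier is 44.3 kcal/mol, at B3LYP-D3(BJ)/def2-SVP 41.8 kcal/mol: a move by -2.5 kcal/mol. For that change the class's median is -2.5 kcal/mol over 47 steps computed alike; eight of ten lie between -3.0 kcal/mol and -1.5 kcal/mol; this step lies inside that span. Add the class's median to a barrier at B3LYP/def2-SVP: in eight of ten or more of these steps the sum lay within 1.0 kcal/mol of the barrier at B3LYP-D3(BJ)/def2-SVP; on a next step of the class allow for as much. Held against this step: the sum, 41.8 kcal/mol, lies 0.0 kcal/mol from the barrier at B3LYP-D3(BJ)/def2-SVP, 41.8 kcal/mol: inside the allowance.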